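`Clc1ccc([N:4]=[N+:7]=[N-:6])cc1.O=[N+]([O-])[C:3]1=[CH:9]CCC1`

The ring of reacting atoms at the saddle point has five members, N4, N7, N6, C9 and C3, and it belongs to this step: `Clc1ccc([N:4]=[N+:7]=[N-:6])cc1.O=[N+]([O-])[C:3]1=[CH:9]CCC1>>O=[N+]([O-])[C@:3]12CCC[C@H:9]1[N:6]=[N:7][N:4]2c1ccc(Cl)cc1`.

What stands on the left? In `[N-:6]=[N+:7]=[N:4]c1ccc(Cl)cc1` a chain of three nitrogen atoms, N4, N7 and N6, is bonded through N4 to a benzene ring that bears a chlorine atom; N7 carries the positive formal charge and N6 the negative one. In `O=[N+]([O-])[C:3]1=[CH:9]CCC1` a five-membered carbon ring holds the double bond C3-C9, with the nitro group on C3 and a hydrogen on C9.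

Which bonds must change on the way to `O=[N+]([O-])[C@:3]12CCC[C@H:9]1[N:6]=[N:7][N:4]2c1ccc(Cl)cc1`? Two bonds form, N4-C3 and N6-C9. C3-C9 drops to a single bond, and so does N4-N7. The nitro group stays on C3 and the chlorine-bearing ring stays on N4. The step drawn here, read from left to right, is a 1,3-dipolar cycloaddition of an azide to an alkene.

Where do the structures come from? The saddle point and the minima on both sides were optimised at B3LYP-D3(BJ)/def2-SVP, and each further level is a single point on those geometries. Unless something else is named, an energy here is an electronic energy at B3LYP-D3(BJ)/def2-SVP in the gas phase and a barrier is counted from the separated molecules.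

That leaves the open questions. What does each further level do to the barrier of this step, how high is the barrier at each, and what becomes of the reaction energy?

Which way does the first single point go? Set against B3LYP-D3(BJ)/def2-SVP, M06-2X/6-31G(d)//B3LYP-D3(BJ)/def2-SVP raises the barrier, counted from the separated molecules, by 3.6 kcal/mol; both barriers are in electronic energy in the gas phase.

And the second? Set against B3LYP-D3(BJ)/def2-SVP, PBE0-D3(BJ)/def2-TZVP//B3LYP-D3(BJ)/def2-SVP raises the barrier, counted from the separated molecules, by 4.4 kcal/mol; both barriers are in electronic energy in the gas phase.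

And the third? Set against B3LYP-D3(BJ)/def2-SVP, ωB97M-V/def2-TZVP//B3LYP-D3(BJ)/def2-SVP raises the barrier, counted from the separated molecules, by 6.8 kcal/mol; both barriers are in electronic energy in the gas phase.

With the shifts settled, how high is the barrier itself? In the calculation, level after level on the same structures (the saddle point and the minima on both sides, from B3LYP-D3(BJ)/def2-SVP), the barrier in electronic energy above the separated molecules in the gas phase reads 8.4 kcal/mol at B3LYP-D3(BJ)/def2-SVP, 12.0 kcal/mol at M06-2X/6-31G(d), 12.8 kcal/mol at PBE0-D3(BJ)/def2-TZVP and 15.2 kcal/mol at ωB97M-V/def2-TZVP.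

What remains is the energy between the two sides of the step. For the drawn reaction the calculation gives a -31.0 kcal/mol reaction energy at B3LYP-D3(BJ)/def2-SVP in the gas phase, in electronic energy, between the separate, relaxed molecules of the two sides. The first single point brings a -37.3 kcal/mol reaction energy at M06-2X/6-31G(d)//B3LYP-D3(BJ)/def2-SVP in the gas phase, in electronic energy, between the separate, relaxed molecules of the two sides. The second brings a -31.7 kcal/mol reaction energy at PBE0-D3(BJ)/def2-TZVP//B3LYP-D3(BJ)/def2-SVP in the gas phase, in electronic energy, between the separate, relaxed molecules of the two sides. The third brings a -34.1 kcal/mol reaction energy at ωB97M-V/def2-TZVP//B3LYP-D3(BJ)/def2-SVP in the gas phase, in electronic energy, between the separate, relaxed molecules of the two sides.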